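`C[N:5](C)[C@:8]1(CC2CCC2)[N:6]=[N:4]1`

C8 carries two groups beyond its bonds to N6 and N4: a dimethylamino group, attached through N5, and a methylene carbon that bears a cyclobutyl ring. N6 and N4 carry no substituent. The reaction as drawn is `C[N:5](C)[C@:8]1(CC2CCC2)[N:6]=[N:4]1>>C[N:5](C)[C:8]CC1CCC1.[N:6]#[N:4]`.

As drawn, from left to right, this step is a loss of dinitrogen from a diazirine to a carbene.

What stands on each side? On the left there is one molecule, the diazirine `CN(C)C1(CC2CCC2)N=N1`. On the right there are two: the carbene `CN(C)[C]CC1CCC1` and dinitrogen `N#N`.

How many rings does each molecule hold? The diazirine holds two, one of three atoms and one of four. The carbene holds one ring, of four atoms, and dinitrogen holds none.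

Which bonds are gone? Two bonds break, C8-N6 and C8-N4, and N6 and N4 then stand apart from C8 as a molecule of their own.

Which bonds are new? The product side has no bond between two atoms that were unbonded on the left. N6-N4 is drawn double in the diazirine and triple in dinitrogen.

What does C8 look like on the right? It has two bonded neighbours, N5 and the methylene carbon, and it is drawn with no hydrogen and no formal charge.

The energies are electronic, in the gas phase; a reaction energy is the difference between the separate, relaxed molecules of the two sides; one set of geometries, optimised at B3LYP-D3(BJ)/def2-SVP, serves both levels. The reaction energy of this step is -14.2 kcal/mol at B3LYP-D3(BJ)/def2-SVP, -22.1 kcal/mol at B3LYP-D3(BJ)/def2-TZVP: the reaction energy shifts by -7.9 kcal/mol. For this class (107 counted steps), the median shift is -7.9 kcal/mol and eight of ten fall between -8.5 kcal/mol and -7.2 kcal/mol; this step, one of those counted, lies inside that span. With a further step of this class in hand, its reaction energy at B3LYP-D3(BJ)/def2-SVP less 7.9 kcal/mol stands for the one at B3LYP-D3(BJ)/def2-TZVP, allowing 0.7 kcal/mol, that span's farthest reach from its median; that margin is on the change of level alone. On this step -14.2 kcal/mol less 7.9 kcal/mol gives -22.1 kcal/mol, which is the value computed at B3LYP-D3(BJ)/def2-TZVP to the tenth.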